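Here is the step as drawn: `C1CC1[N+:3](=[CH2:6])[O-:1].C[C:8]#[C:9]c1ccccc1Cl>>C[C:8]1=[C:9](c2ccccc2Cl)[CH2:6][N:3](C2CC2)[O:1]1`. In the left-hand molecule, C6 is a bare methylene end, N3 carries a cyclopropyl group and the formal plus charge, and O1 carries the formal minus charge. In the right-hand molecule, a triple bond joins C8 and C9. C8 carries a methyl group, and C9 carries a phenyl ring with a chlorine ortho to the triple bond. Two bonds form: C6-C9 ties the methylene end to the aryl-bearing carbon, and O1-C8 ties the oxygen to the methyl-bearing carbon. The product `CC1=C(c2ccccc2Cl)CN(C2CC2)O1` carries a ring of five atoms.

The step drawn here, read from left to right, is a 1,3-dipolar cycloaddition of a nitrone to an alkyne.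

The forecaster mistakenly reasoned that the ortho chlorine would twist the ring out of the alkyne plane and cut its conjugation; a linear alkyne has no such plane and stays conjugated however the ring turns. It reasoned that the alkyne would also pay for bending away from linear. On that reasoning, the barrier should sit somewhat above that of an aryl alkyne lacking the chlorine. The forecaster reasoned that swapping two pi bonds for two new single bonds would be strongly exothermic. The weak nitrogen-oxygen single bond of the product should give some of that back.

How high is the climb? What follows is electronic energy at ωB97M-V/def2-TZVP on geometries from B3LYP-D3(BJ)/def2-SVP in the gas phase, with each barrier counted from the separated molecules, wherever nothing else is named. The calculation arrives at a barrier that comes to 11.9 kcal/mol above the separated molecules, in electronic energy at ωB97M-V/def2-TZVP//B3LYP-D3(BJ)/def2-SVP in the gas phase. The blind forecast of 18.5 kcal/mol for the barrier in electronic energy above the separated molecules at ωB97M-V/def2-TZVP//B3LYP-D3(BJ)/def2-SVP in the gas phase was 6.6 kcal/mol too high.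

That count starts from two molecules apart. The two partners also form a complex, and the count can start there. Counting this way yields a barrier that comes to 18.9 kcal/mol above the complex of the two partners, in electronic energy at ωB97M-V/def2-TZVP//B3LYP-D3(BJ)/def2-SVP in the gas phase. Counted from the complex of the two partners the barrier in electronic energy at B3LYP-D3(BJ)/def2-SVP in the gas phase is 9.5 kcal/mol higher than counted from the separated molecules. Keep basis-set superposition in mind: with a double-zeta basis, partners that sit close use each other's basis functions, so the complex and the saddle point both come out a few kcal/mol too low relative to the separated molecules.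

The method is the next thing to vary, with every structure held fixed. Level after level on the same structures (the saddle point and the minima on both sides, from B3LYP-D3(BJ)/def2-SVP), the barrier in electronic energy above the separated molecules in the gas phase reads 7.1 kcal/mol at B3LYP-D3(BJ)/def2-SVP, 12.1 kcal/mol at B3LYP-D3(BJ)/def2-TZVP, 13.5 kcal/mol at M06-2X/def2-TZVP, 14.5 kcal/mol at ωB97X-D/def2-TZVP and 11.9 kcal/mol at ωB97M-V/def2-TZVP. Start with the same functional on a new basis set. Set against B3LYP-D3(BJ)/def2-SVP, B3LYP-D3(BJ)/def2-TZVP//B3LYP-D3(BJ)/def2-SVP raises the barrier, counted from the separated molecules, by 5.0 kcal/mol; both barriers are in electronic energy in the gas phase. A new functional on that basis set gives two further cases. Set against B3LYP-D3(BJ)/def2-SVP, M06-2X/def2-TZVP//B3LYP-D3(BJ)/def2-SVP raises the barrier, counted from the separated molecules, by 6.4 kcal/mol; both barriers are in electronic energy in the gas phase. Set against B3LYP-D3(BJ)/def2-SVP, ωB97X-D/def2-TZVP//B3LYP-D3(BJ)/def2-SVP raises the barrier, counted from the separated molecules, by 7.4 kcal/mol; both barriers are in electronic energy in the gas phase.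

What remains is where the step leads. The path ends with a -41.5 kcal/mol reaction energy between the minima at the two ends of the path, in electronic energy at ωB97M-V/def2-TZVP//B3LYP-D3(BJ)/def2-SVP in the gas phase. The geometry's own method has a -37.4 kcal/mol reaction energy between the minima at the two ends of the path, in electronic energy at B3LYP-D3(BJ)/def2-SVP in the gas phase. The separate molecules give a -51.8 kcal/mol reaction energy between the separate, relaxed molecules of the two sides, in electronic energy at ωB97M-V/def2-TZVP//B3LYP-D3(BJ)/def2-SVP in the gas phase. The blind forecast of -31.0 kcal/mol for the reaction energy in electronic energy between the separate, relaxed molecules of the two sides at ωB97M-V/def2-TZVP//B3LYP-D3(BJ)/def2-SVP in the gas phase was 20.8 kcal/mol too high.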